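`Cl[C:8](=[CH2:9])[CH:6]=[O:2].C1C[CH:1]=[CH:3]O1>>Cl[C:8]1=[CH:6][O:2][C@@H:1]2CCO[C@@H:3]2[CH2:9]1`

`F[C:8](=[CH2:9])[CH:6]=[O:2].C1C[CH:1]=[CH:3]O1>>F[C:8]1=[CH:6][O:2][C@H:1]2CCO[C@H:3]2[CH2:9]1`

The two reactions drawn here belong to one class: read from left to right, each is a hetero-Diels-Alder reaction of a heterodiene with an alkene.

A single atom separates the two structures: the chloro member carries chlorine on C8, where the fluoro member carries fluorine. The heterodiene in each is a three-carbon aldehyde, in which O2 is double-bonded to C6, C6 is single-bonded to C8, and C8 is double-bonded to the methylene carbon C9. The alkene is the same molecule in both members: a five-membered ring holding one oxygen, with C3-C1 as its double bond and C3 bonded to the ring oxygen. Two bonds form in both reactions, C9-C3 and O2-C1, and no bond is drawn as breaking. C6-O2, C9-C8 and C3-C1 each drops to a single bond, and C8-C6 rises to a double bond. The halogen sits on C8, an inner carbon of the heterodiene. C8 takes part in neither new bond; it is directly bonded to C9, one end of C9-C3. Each product is a fused bicycle, in which a six-membered ring of O2, C6, C8, C9, C3 and C1 shares C3-C1 with the five-membered ring and carries the halogen on C8.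

The energies in both media rest on the geometries optimised in the gas phase; both members' barriers are counted from the separated molecules; electronic energy and the level B3LYP-D3(BJ)/def2-SVP hold for every barrier here; no lower barrier is named where the two lie within 1.0 kcal/mol.

In the gas phase one finds a barrier of 17.0 kcal/mol for the chloro member and of 19.1 kcal/mol for the fluoro member, a gap of 2.1 kcal/mol with the chloro member as the lower.

The chloro member's barrier stands at 17.4 kcal/mol and the fluoro member's at 19.7 kcal/mol in a conductor-like polarizable continuum model of acetonitrile; between the two lies a gap of 2.3 kcal/mol, the chloro member being the lower.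

The chloro member's barrier moves by +0.4 kcal/mol from the gas phase to the conductor-like model of acetonitrile, the fluoro member's by +0.6 kcal/mol; the gap, the fluoro member's barrier less the chloro member's, goes from +2.1 kcal/mol to +2.3 kcal/mol: a move of 0.2 kcal/mol.

Taking the counted pairs of the class together, 110 pairs of 138 reactions, a barrier's move has a median size of 1.0 kcal/mol, a gap's move one of 0.5 kcal/mol, and eight of ten gaps move by no more than 1.3 kcal/mol; the order that is called in the gas phase, in 65 pairs, stands in the conductor-like model of acetonitrile in 63, is turned round in none and is too close to call in 2; the count holds this pair too.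

For a further pair of this class, the gap in the gas phase carries over to the conductor-like model of acetonitrile as it is, within 1.3 kcal/mol in eight cases of ten; a single barrier is another matter: its median move, 1.0 kcal/mol, is at least twice the gap's, 0.5 kcal/mol; these numbers leave aside how near the continuum model comes to the truth.

With 0.2 kcal/mol, the move of this pair's gap lies within the 1.3 kcal/mol that eight of ten keep; the order of the two holds, with the chloro member the lower in the gas phase as in the conductor-like model of acetonitrile.

How often such an estimate holds was counted on some computed cases of the class; for further cases it may hold less often.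

On the same geometries the more reliable ωB97M-V/def2-TZVP gives gas-phase barriers of 24.2 kcal/mol for the chloro member and 26.9 kcal/mol for the fluoro member.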